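Notes to self on `N[C:1]12C[CH:3]([CH:5]=[CH:9]1)[CH2:8][CH2:2]2>>N[C:1]1=[CH:9][CH:5]=[CH:3]C1.[CH2:8]=[CH2:2]`. Start with what sits where in `N[C:1]12C[CH:3]([CH:5]=[CH:9]1)[CH2:8][CH2:2]2`. C1 is a bridgehead and carries the amino group; it is also bonded to C9, to C2 and to an unlabelled methylene bridge. C3 is the other bridgehead, bonded to C5, to C8 and to that same methylene bridge. C5 and C9 are the two ends of the ring double bond. C2 and C8 are two methylene groups joined to each other, one on each bridgehead.

Now the products. The two-carbon bridge leaves as `[CH2:8]=[CH2:2]`, and what stays is `N[C:1]1=[CH:9][CH:5]=[CH:3]C1`, still with the amino group on C1. Reading the drawings: C1-C2 breaks. C3-C8 breaks. C2-C8 rises to a double bond. C3-C5 rises to a double bond, C9-C5 drops to a single bond, and C1-C9 rises to a double bond. Two bonds are cut and the amino group itself stays bonded as it was. At the saddle point the atoms of the breaking bonds, together with the unlabelled methylene bridge, form a ring of five atoms.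

The saddle point and the minima on both sides of it were optimised at B3LYP-D3(BJ)/def2-SVP in the gas phase; each other level is a single point on those geometries. Convention for everything below: unless something else is named, an energy here is an electronic energy at B3LYP-D3(BJ)/def2-SVP in the gas phase, and a barrier is counted from the minimum at the reactant end of the path.

Questions I want answered. How much does the barrier move when this level is swapped for each of the three others? Which way does each shift go? And how high does the barrier then stand at each level?

Shifts come ahead of the barriers, taking the levels one name after another. To start, going from B3LYP-D3(BJ)/def2-SVP to B3LYP/def2-SVP//B3LYP-D3(BJ)/def2-SVP, in electronic energy in the gas phase, moves the barrier, counted from the minimum at the reactant end of the path, by 0.9 kcal/mol, which counts as about the same. Next level along, going from B3LYP-D3(BJ)/def2-SVP to M06-2X/def2-TZVP//B3LYP-D3(BJ)/def2-SVP, in electronic energy in the gas phase, raises the barrier, counted from the minimum at the reactant end of the path, by 5.1 kcal/mol. For the remaining level, going from B3LYP-D3(BJ)/def2-SVP to ωB97M-V/def2-TZVP//B3LYP-D3(BJ)/def2-SVP, in electronic energy in the gas phase, raises the barrier, counted from the minimum at the reactant end of the path, by 8.6 kcal/mol.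

Now the barriers themselves, same order of levels. In the calculation, with the saddle point and the minima on both sides kept as optimised at B3LYP-D3(BJ)/def2-SVP, the barrier in electronic energy above the minimum at the reactant end of the path in the gas phase comes to 36.9 kcal/mol at B3LYP-D3(BJ)/def2-SVP, 37.8 kcal/mol at B3LYP/def2-SVP, 42.0 kcal/mol at M06-2X/def2-TZVP and 45.5 kcal/mol at ωB97M-V/def2-TZVP.

Reaction energies get a paragraph of their own. How does the product pair stand against the bicycle at each level? At the geometry's own level the calculation gives a reaction energy of 18.6 kcal/mol in electronic energy between the minima at the two ends of the path at B3LYP-D3(BJ)/def2-SVP in the gas phase. The next single point gives a reaction energy of 15.8 kcal/mol in electronic energy between the minima at the two ends of the path at B3LYP/def2-SVP//B3LYP-D3(BJ)/def2-SVP in the gas phase. After that the calculation gives a reaction energy of 20.8 kcal/mol in electronic energy between the minima at the two ends of the path at M06-2X/def2-TZVP//B3LYP-D3(BJ)/def2-SVP in the gas phase. The remaining single point gives a reaction energy of 23.7 kcal/mol in electronic energy between the minima at the two ends of the path at ωB97M-V/def2-TZVP//B3LYP-D3(BJ)/def2-SVP in the gas phase.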